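The acetoxy member: `CC(=O)O[C:6]1=[CH:4][CH:5]=[CH:9][C@@H:2]1[SiH3:1]>>CC(=O)O[C@@:6]1([SiH3:1])[CH:4]=[CH:5][CH:9]=[CH:2]1`

The methoxy member: `CO[C:6]1=[CH:4][CH:5]=[CH:9][C@@H:2]1[SiH3:1]>>CO[C@@:6]1([SiH3:1])[CH:4]=[CH:5][CH:9]=[CH:2]1`

As drawn, from left to right, either reaction is a [1,5]-sigmatropic shift of a silyl group around a cyclopentadiene ring.

Same in both the acetoxy member and the methoxy member: a five-membered carbon ring, running C2, C6, C4, C5, C9 and back to C2, with a silyl group on C2. C2 is the one saturated ring atom, and it also carries a hydrogen. Its two ring neighbours are C6 and C9. The ring holds two double bonds, C6-C4 and C5-C9, with C4-C5 as the single bond between them.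

The bond changes are also shared. Si1-C2 breaks and Si1-C6 forms, so silicon passes from C2 to the neighbouring ring atom C6. C6-C4 and C5-C9 drop to single bonds, and C4-C5 and C2-C9 rise to double bonds.

One group differs, and it stands on C6: an acetoxy group in the acetoxy member, a methoxy group in the methoxy member. Each is attached through oxygen. So the changed group sits directly on an atom that takes a new bond, and next to the atom that parts with silicon.

Each product is again a cyclopentadiene. C6 is now the saturated ring atom, bearing the silyl group and the acetoxy or methoxy group, and C2 keeps its hydrogen.

A gap is called only where it is larger than 1.0 kcal/mol; every barrier below is an electronic energy at B3LYP-D3(BJ)/def2-SVP; the zero of both barriers is the reactant at its lowest located minimum; the energies in both media rest on the geometries optimised in the gas phase.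

In the gas phase, the acetoxy member has a barrier of 16.1 kcal/mol and the methoxy member one of 20.9 kcal/mol, a gap of 4.8 kcal/mol with the acetoxy member as the lower.

In a conductor-like polarizable continuum model of acetonitrile the calculation gives 16.0 kcal/mol for the acetoxy member and 20.9 kcal/mol for the methoxy member: the acetoxy member has the lower one, by 4.9 kcal/mol.

The barriers move by -0.1 kcal/mol for the acetoxy member and by 0.0 kcal/mol for the methoxy member between the gas phase and the conductor-like model of acetonitrile; the methoxy member's barrier less the acetoxy member's makes a gap of +4.8 kcal/mol before the change and of +4.9 kcal/mol after, a move of 0.1 kcal/mol.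

For the 132 pairs counted in this class, which 107 reactions make up, a single barrier moves by a median of 0.1 kcal/mol, the gap of a pair by a median of 0.2 kcal/mol, signs left aside; eight of ten gaps keep within 0.5 kcal/mol; counted over the 98 pairs whose gap is called in the gas phase: the same order in the conductor-like model of acetonitrile in 95, the other order in none, too close to call in 3; the count holds this pair too.

If a further pair of this class is in question, the estimate of the gap in the conductor-like model of acetonitrile is the gap in the gas phase, to within 0.5 kcal/mol in eight cases of ten; the barriers themselves move no further in this class: 0.1 kcal/mol in the median against 0.2 kcal/mol; what is counted is how the change of medium carries through a pair, not the error of the continuum model.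

This pair's gap moves by 0.1 kcal/mol, within the 0.5 kcal/mol that eight of ten keep; the order of the two holds, with the acetoxy member the lower in the gas phase as in the conductor-like model of acetonitrile.

How often such an estimate holds was counted on some computed cases of the class; for further cases it may hold less often.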